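Which atoms of these two ketenes join, and what does each one carry?

Begin with the groups on the reacting atoms in `CC[CH:5]=[C:1]=O.O=[C:2]=[CH:3]Br>>CC[C@H:5]1[C:1](=O)[C@H:3](Br)[C:2]1=O`: C5 carries an ethyl group and one hydrogen, and C3 carries a bromine and one hydrogen, while C1 and C2 each carry an oxygen and nothing else beyond their carbon neighbour. As drawn, from left to right, this step is a [2+2] cycloaddition of two ketenes to a cyclobutane-1,3-dione.

The left molecule is the ketene with the ethyl group, and the right molecule is the ketene with the bromine. The product is one molecule, a four-membered ring of carbon atoms with two ketone groups. C5-C2 is a new bond and C1-C3 is a new bond, and the ring runs C5, C1, C3, C2. C5-C1 drops to a single bond. C3-C2 drops to a single bond. C1 and C2 are the carbonyl carbons of the ring, and C5 and C3 are each drawn with a defined configuration.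

One set of geometries, optimised at B3LYP-D3(BJ)/def2-SVP, serves both levels; the comparison is of electronic energies in the gas phase; each reaction energy is taken between the separate, relaxed molecules of the two sides. At B3LYP-D3(BJ)/def2-SVP this step's reaction energy is -32.1 kcal/mol; at B3LYP-D3(BJ)/def2-TZVP it is -25.5 kcal/mol, a shift of +6.6 kcal/mol. For this class (52 counted steps), the median shift is +6.9 kcal/mol, with eight of ten between +6.0 kcal/mol and +8.0 kcal/mol; this step, not one of those counted, lies inside that span. For a further step in this class, the estimate of the reaction energy at B3LYP-D3(BJ)/def2-TZVP is the value at B3LYP-D3(BJ)/def2-SVP plus 6.9 kcal/mol, usually to within 1.1 kcal/mol, as far as that span reaches from the median; the margin is on the shift between the two levels alone, not on how accurate either level is. For this step the rule yields -32.1 kcal/mol plus 6.9 kcal/mol, that is -25.2 kcal/mol; the value computed at B3LYP-D3(BJ)/def2-TZVP is -25.5 kcal/mol; the difference, 0.3 kcal/mol, is inside the margin.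

How often such an estimate holds was counted on some computed cases of the class; for further cases it may hold less often.

B3LYP-D3(BJ)/def2-TZVP puts this step's reaction energy too high: on the same geometries ωB97M-V/def2-TZVP gives -31.1 kcal/mol.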